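I start from the drawn step: `C[NH:5][NH:8][CH2:6][C:3](C)(C)C>>C/[N:5]=[NH+:8]\[CH2-:6].C[CH:3](C)C`. The forecaster thought at once of a fragmentation of the retro-ene type. I read the atoms before anything else. N5 carries a methyl group and H5. N8 is bonded to N5 and to C6. C6 is joined to C3, and C3 bears three methyl groups. C3-C6 breaks. N5-H5 breaks. C3-H5 forms. So H5 moves from N5 to C3, and two fragments leave. N8-N5 rises to a double bond as drawn. On the right, C6 carries a formal negative charge and N8 a formal positive one. The reacting atoms H5, N5, N8, C6 and C3 make a ring of five atoms at the transition state. That is my map, and I move on.

The forecaster reasoned that the electrons of the breaking bond would stay on C6. It thought the ring of five would force a bent hydrogen transfer. It judged the carbon-carbon single bond to be a strong one to break. It argued that the tertiary carbon would be a poor acceptor for the hydrogen. The forecaster thought the tert-butyl group would help a little. It assumed the dipolar fragment would stay high in energy with nothing to stabilize its separated charges. The forecaster concluded that the step would be strongly uphill. It inferred that the transition state would therefore resemble the products. That would make it a late transition state. It expected C3-C6 stretched and N5-H5 lengthened there. The forecaster guessed a figure for the barrier and a length for each of those two bonds.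

Now I go to the saddle point. The calculation locates it with a single imaginary frequency of 843i cm-1. I take the breaking carbon-carbon bond. The optimised structures have C3-C6 at 1.55 Å at the reactant end of the path and C3-C6 at 2.70 Å at the transition state. The forecast of 2.20 Å for C3-C6 is 0.50 Å shorter than the calculated value.

Now the nitrogen end of the ring. Here the computed geometries carry N5-H5 at 1.02 Å at the reactant end of the path and N5-H5 at 1.19 Å at the transition state. On this bond, the forecast of 1.35 Å for N5-H5 is 0.16 Å longer than the calculated value.

The new partner of the hydrogen comes next. The path carries C3-H5 at 1.53 Å and C3-H5 at 1.10 Å at the product end of the path. Which bonds carry the motion at the saddle point? C3-H5 makes up 56% of the stretching of the three forming and breaking bonds in the imaginary mode. Beside it, N5-H5 makes up 43% of the stretching of the three forming and breaking bonds in the imaginary mode, and C3-C6 makes up 1% of the stretching of the three forming and breaking bonds in the imaginary mode.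

I need a scale for the bonds now. The charges are IAO charges and the bond orders are of Wiberg's kind, in the IAO basis, at B3LYP-D3(BJ)/def2-SVP. With that scale I read C3-C6 with a bond order of 0.35 at the transition state, N5-H5 with a bond order of 0.57 and C3-H5 with a bond order of 0.34. In the chain of heavy atoms I read C6-N8 with a bond order of 1.39 and N8-N5 with a bond order of 1.09. I compare the two breaking bonds. The bond order of C3-C6 at the transition state, 0.35, is smaller than that of N5-H5, 0.57.

Then I ask how far each bond has come. C3-C6 has covered 64% of the way to its product bond order at the transition state. Alongside it, N5-H5 has covered 38% of the way to its product bond order, and C3-H5 has covered 37% of the way to its product bond order. At the transition state, C3-H5 is less advanced than C3-C6. Likewise, at the transition state, C3-C6 is further along than N5-H5. The three forming and breaking bonds have made 46% of their change in bond order on average at the transition state, and I note a synchronicity of 0.81 at the transition state. As for the place of the saddle point on the path, the blind forecast that the transition state would be late does not hold: this is a central transition state. Along the path the bonds change in one stage.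

I check two atoms on the move. On the receiving carbon I find a charge of 0.05 e on C3 at the reactant end of the path and a charge of -0.10 e on C3 at the transition state. The migrating hydrogen has a charge of 0.21 e on H5 at the reactant end of the path and a charge of 0.18 e on H5 at the transition state.

Energy is all that remains. What follows is electronic energy at ωB97M-V/def2-TZVP on geometries from B3LYP-D3(BJ)/def2-SVP in the gas phase wherever nothing else is named, with each barrier counted from the minimum at the reactant end of the path. I take the two ends of the path. Between them lies a reaction energy in electronic energy between the minima at the two ends of the path at ωB97M-V/def2-TZVP//B3LYP-D3(BJ)/def2-SVP in the gas phase that comes to 29.7 kcal/mol. Now the climb itself. On the geometries optimised at B3LYP-D3(BJ)/def2-SVP, the saddle point's and those of the minima on both sides, the barrier in electronic energy above the minimum at the reactant end of the path in the gas phase comes to 73.7 kcal/mol at B3LYP-D3(BJ)/def2-SVP, 81.8 kcal/mol at M06-2X/def2-TZVP and 82.4 kcal/mol at ωB97M-V/def2-TZVP. The blind forecast of 58.0 kcal/mol for the barrier in electronic energy above the minimum at the reactant end of the path at ωB97M-V/def2-TZVP//B3LYP-D3(BJ)/def2-SVP in the gas phase lies 24.4 kcal/mol under the calculated value.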